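`C[N:8]1[C:2](=[O:4])[C:5](=O)[CH:6]=[C:9]1c1ccc([N+](=O)[O-])cc1`

Note to self, for when I come back to this step. Groups at the reacting atoms, as drawn: a methyl group on N8, the carbonyl oxygen O4 on C2, a further carbonyl oxygen on C5, one hydrogen on C6, and on C9 a phenyl ring with a nitro group para to its link to C9. The reaction, with labels: `C[N:8]1[C:2](=[O:4])[C:5](=O)[CH:6]=[C:9]1c1ccc([N+](=O)[O-])cc1>>C/[N:8]=[C:9](\c1ccc([N+](=O)[O-])cc1)[CH:6]=[C:5]=O.[C-:2]#[O+:4]`.

As drawn, from left to right, this step is a loss of carbon monoxide from a pyrrole-2,3-dione to an imidoylketene.

Left side first: one molecule, `C[N:8]1[C:2](=[O:4])[C:5](=O)[CH:6]=[C:9]1c1ccc([N+](=O)[O-])cc1`. Its central ring has five atoms, one nitrogen and four carbons. Going round it, N8 is bonded to C2, C2 to C5, C5 to C6, C6 to C9 through a double bond, and C9 back to N8. The nitrogen and the carbonyl at C2 make an amide unit inside the ring, and the carbonyl at C5 is a ketone.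

Right side: two molecules. One is the open chain `C/[N:8]=[C:9](/[CH:6]=[C:5]=O)c1ccc([N+](=O)[O-])cc1`, running from N8 through C9 and C6 to C5. The other is carbon monoxide, `[C-:2]#[O+:4]`, made up of C2 and O4.

Two bonds break, N8-C2 and C2-C5, and these are the two that tie C2 into the ring. No pair of atoms on the right is joined that was unjoined on the left. N8-C9 rises to a double bond, which makes an imine nitrogen of N8. C6-C9 drops to a single bond. C5-C6 rises to a double bond, and C5 ends up with two double bonds, one to C6 and one to its oxygen: the ketene unit. C2-O4 is drawn double on the left and triple on the right, with a formal negative charge on C2 and a formal positive charge on O4.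

Electronic energies in the gas phase are used throughout; reaction energies are differences between the separate, relaxed molecules of the two sides; one set of geometries, optimised at B3LYP-D3(BJ)/def2-SVP, serves both levels.

From B3LYP-D3(BJ)/def2-SVP to B3LYP-D3(BJ)/def2-TZVP this step's reaction energy goes from 40.7 kcal/mol to 31.7 kcal/mol: the reaction energy shifts by -9.0 kcal/mol.

For this class (226 counted steps), the median shift is -9.1 kcal/mol, with eight of ten between -9.6 kcal/mol and -8.5 kcal/mol; this step, one of those counted, lies inside that span.

For a further step in this class, take 9.1 kcal/mol off the value at B3LYP-D3(BJ)/def2-SVP, and the result estimates its reaction energy at B3LYP-D3(BJ)/def2-TZVP, with a margin of 0.6 kcal/mol (how far the span above reaches from its median); the margin tells how well the one level can stand in for the other in this class, not how accurate either is.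

Applied to this step, the rule turns 40.7 kcal/mol into 31.6 kcal/mol (less 9.1 kcal/mol); at B3LYP-D3(BJ)/def2-TZVP the calculation gives 31.7 kcal/mol; the difference, 0.1 kcal/mol, is inside the margin.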